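Which bonds have to go in `CN(C)[C@@H]1[C@@H](C#N)[C@H:5]2[C:4](=O)[O:9][C@@H:3]1[CH:2]=[CH:7]2>>O=[C:4]=[O:9].CN(C)[C@@H]1[C@@H](C#N)[CH:5]=[CH:7][CH:2]=[CH:3]1`? C5-C4 breaks and C3-O9 breaks, and the drawing marks no new bond between atoms that were apart. C4 departs with O9 and its carbonyl oxygen as carbon dioxide, `O=[C:4]=[O:9]`, and O9-C4 rises to a double bond. In the ring left behind, C5-C7 and C2-C3 each rise to a double bond, while C7-C2 drops to a single bond. What remains is a six-membered ring carrying the cyano group and the dimethylamino group, `CN(C)[C@H]1C=CC=C[C@@H]1C#N`. As drawn, from left to right, this step is a retro-Diels-Alder loss of carbon dioxide from the bicyclic adduct of a 2-pyrone and an alkene.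

Two things are open here. How high is the saddle point between these structures, and what exactly does one figure for that height count? A sceptic wants to know which energy is meant, from which zero it is taken, and at which level. A convention comes first: read every energy as electronic energy at ωB97M-V/def2-TZVP on geometries from B3LYP-D3(BJ)/def2-SVP in the gas phase unless the sentence names something else, and every barrier as measured from the reactant at its lowest located minimum. With that settled, the step faces a 39.1 kcal/mol barrier in electronic energy above the reactant at its lowest located minimum at ωB97M-V/def2-TZVP//B3LYP-D3(BJ)/def2-SVP in the gas phase.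

That figure is bare electronic energy. What does vibration at the zero point do to it? Counting that term, the step has a 36.4 kcal/mol barrier in electronic energy with zero-point energy above the reactant at its lowest located minimum at ωB97M-V/def2-TZVP//B3LYP-D3(BJ)/def2-SVP in the gas phase. Thermal terms are the next thing to ask about. The enthalpy of activation is the heat content of the saddle point minus that of the reactant, with the motions of the nuclei counted in. For this step the calculation finds a 36.8 kcal/mol barrier in enthalpy above the reactant at its lowest located minimum at ωB97M-V/def2-TZVP//B3LYP-D3(BJ)/def2-SVP in the gas phase. Free energy comes next, and the step shows a 35.9 kcal/mol barrier in free energy (harmonic, 1 atm) above the reactant at its lowest located minimum at ωB97M-V/def2-TZVP//B3LYP-D3(BJ)/def2-SVP in the gas phase. Does the treatment of the low modes matter? Here the saddle point stands at a 35.9 kcal/mol barrier in free energy (low modes after Grimme, 1 atm) above the reactant at its lowest located minimum at ωB97M-V/def2-TZVP//B3LYP-D3(BJ)/def2-SVP in the gas phase. And the standard state? The two treatments then give a 35.9 kcal/mol barrier in free energy (harmonic, 1 M) above the reactant at its lowest located minimum at ωB97M-V/def2-TZVP//B3LYP-D3(BJ)/def2-SVP in the gas phase and a 35.9 kcal/mol barrier in free energy (low modes after Grimme, 1 M) above the reactant at its lowest located minimum at ωB97M-V/def2-TZVP//B3LYP-D3(BJ)/def2-SVP in the gas phase.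

The geometries can stay while the electronic method changes, and what then? With the saddle point and the minima on both sides kept as optimised at B3LYP-D3(BJ)/def2-SVP, the barrier in electronic energy above the reactant at its lowest located minimum in the gas phase comes to 32.0 kcal/mol at B3LYP-D3(BJ)/def2-SVP, 31.3 kcal/mol at B3LYP/6-31G(d), 39.6 kcal/mol at ωB97X-D/def2-SVP, 37.3 kcal/mol at ωB97X-D/def2-TZVP and 39.1 kcal/mol at ωB97M-V/def2-TZVP. Each of these can be set against the level that made the geometries. In electronic energy in the gas phase, the change from B3LYP-D3(BJ)/def2-SVP to B3LYP/6-31G(d)//B3LYP-D3(BJ)/def2-SVP moves the barrier, counted from the reactant at its lowest located minimum, by 0.7 kcal/mol, which counts as about the same. Turning to another method, in electronic energy in the gas phase, the change from B3LYP-D3(BJ)/def2-SVP to ωB97X-D/def2-SVP//B3LYP-D3(BJ)/def2-SVP raises the barrier, counted from the reactant at its lowest located minimum, by 7.6 kcal/mol. With the remaining pair, in electronic energy in the gas phase, the change from B3LYP-D3(BJ)/def2-SVP to ωB97X-D/def2-TZVP//B3LYP-D3(BJ)/def2-SVP raises the barrier, counted from the reactant at its lowest located minimum, by 5.3 kcal/mol.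

Where does the step lead? The path ends with a -9.6 kcal/mol reaction energy in electronic energy between the minima at the two ends of the path at B3LYP-D3(BJ)/def2-SVP in the gas phase. The step delivers a -7.3 kcal/mol reaction energy in electronic energy between the minima at the two ends of the path at ωB97M-V/def2-TZVP//B3LYP-D3(BJ)/def2-SVP in the gas phase.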